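Question: what ring does this diazo compound close with this alkyne, how high is the barrier of the step, and how far does that barrier differ from one setting of the calculation to the next?

The diazo partner is `CC[C:9](C)=[N+:1]=[N-:2]`. Its carbon C9 carries a methyl group and an ethyl group and is doubly bonded to N1, which bears the formal positive charge, while the terminal N2 bears the formal negative charge. The alkyne is `C[C:5]#[C:6]C(F)(F)F`. Its triple bond joins C5, which carries a methyl group, to C6, which carries a trifluoromethyl group, and neither alkyne carbon has a hydrogen.

The whole reaction as drawn is `CC[C:9](C)=[N+:1]=[N-:2].C[C:5]#[C:6]C(F)(F)F>>CC[C@@:9]1(C)[N:1]=[N:2][C:6](C(F)(F)F)=[C:5]1C`.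

Now the drawn bonds can be read atom by atom. C9 and N2 are the two ends of the diazo chain, and C5 and C6 are the two ends of the triple bond. C9-C5 forms, and N2-C6 forms in the same step, so the chain and the alkyne close a ring of three carbons and two nitrogens, five atoms in all. C9-N1 drops to a single bond. C5-C6 drops from a triple to a double bond. The pairing as drawn places C9 beside the methyl-bearing C5 and N2 beside the trifluoromethyl-bearing C6. In the product, C9 is a ring carbon with four single bonds, to N1, to C5, to its methyl group and to its ethyl group, and it is drawn as a stereocentre. The product carries no formal charges.

No structure was relaxed in a solvent: each number there rests on single points at the gas-phase geometries and is set against the gas phase; energies are electronic, at B3LYP-D3(BJ)/def2-SVP, the barrier counted from the complex of the two partners; 0.5 kcal/mol or less counts as about the same.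

The calculation gives the step a barrier of 12.6 kcal/mol in the gas phase.

At that saddle point the reacting atoms C9, N1, N2, C6 and C5 form a ring of five atoms.

The conductor-like model lowers the barrier by 0.3 kcal/mol in acetonitrile and lowers it by 0.2 kcal/mol in toluene: both count as about the same as in the gas phase.

The methyl group on C5 and the trifluoromethyl group on C6 stay on those atoms from alkyne to product.

SMD lowers the barrier by 0.3 kcal/mol in acetonitrile and leaves it unchanged to the tenth of a kcal/mol in toluene: both count as about the same as in the gas phase.

For each solvent the two continuum models, the conductor-like one and SMD, give barriers within 0.5 kcal/mol of each other.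

The charges are IAO charges.

The labelled atoms are the diazo carbon C9, its nitrogens N1 and N2, and the alkyne carbons C5 and C6; at them C9-C5 and N2-C6 form, C9-N1 drops to a single bond, and C5-C6 drops from a triple to a double bond.

Signs aside, the labelled atoms bear 0.17 e less charge at the transition state than at the reactant end of the path.

In every 100 steps computed alike whose labelled atoms bear over 0.10 e less charge, signs aside, at the transition state, acetonitrile in the conductor-like model lowers the barrier in 31, raises it in 33 and leaves it about the same in 36: this step belongs to the 36 with about the same barrier; in SMD acetonitrile leaves this step's barrier about the same.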